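When `CC(=O)/[CH:8]=[N+:6](/C)[O-:1]` meets `CC[C:5](C)=[CH2:2]`, which alkene carbon ends up on oxygen, and does it make a difference whether the path is exo or endo?

Start with the bonds. O1 and C8 are the two ends of the dipole, and C5 and C2 are the two ends of the alkene double bond. C5 carries the methyl and ethyl groups, and C2 is the methylene end. Two bonds have to form, and the ends can pair in two ways. In one pairing, C8-C5 forms and O1-C2 forms, as drawn here: `CC(=O)/[CH:8]=[N+:6](/C)[O-:1].CC[C:5](C)=[CH2:2]>>CC[C@@:5]1(C)[C@H:8](C(C)=O)[N:6](C)[O:1][CH2:2]1`. In the other pairing, C8-C2 forms and O1-C5 forms: `CC(=O)/[CH:8]=[N+:6](/C)[O-:1].CC[C:5](C)=[CH2:2]>>CC[C@:5]1(C)[O:1][N:6](C)[C@@H:8](C(C)=O)[CH2:2]1`. In each case C8-N6 drops to a single bond and C5-C2 drops to a single bond. Each product has a ring of five atoms.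

The names of the paths follow this fork. Where C5 bonds to C8, we speak of the substituted carbon at carbon; where C5 bonds to O1, of the substituted carbon at oxygen. Each pairing then comes in two forms, named by the methyl group on the alkene: in exo it points away from the side of the dipole's middle atom, and in endo it points to that side. That makes four paths and four products: exo substituted carbon at carbon gives `CC[C@:5]1(C)[CH2:2][O:1][N:6](C)[C@H:8]1C(C)=O`, endo substituted carbon at carbon gives `CC[C@@:5]1(C)[CH2:2][O:1][N:6](C)[C@H:8]1C(C)=O`, exo substituted carbon at oxygen gives `CC[C@@:5]1(C)[CH2:2][C@H:8](C(C)=O)[N:6](C)[O:1]1`, and endo substituted carbon at oxygen gives `CC[C@:5]1(C)[CH2:2][C@H:8](C(C)=O)[N:6](C)[O:1]1`. The carbonyl group on C8 is s-trans in all four transition states.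

Three questions are open. Which pairing has the lower barrier? Within a pairing, do exo and endo differ? And what goes along with the barrier?

A word on the scale for the bonds: charges are IAO charges and bond orders are Wiberg bond orders in the IAO basis, at B3LYP-D3(BJ)/def2-SVP.

Take the exo substituted carbon at carbon path. How far have the new bonds come at its transition state? C8-C5 has made 40% of its change in bond order at the transition state of the exo substituted carbon at carbon path, and O1-C2 has made 44% of its change in bond order. O1-C2 and C8-C5 are about equally far along at the transition state of the exo substituted carbon at carbon path, and the transition state of the exo substituted carbon at carbon path is central. The endo substituted carbon at carbon path comes next: C8-C5 has made 40% of its change in bond order at the transition state of the endo substituted carbon at carbon path, and O1-C2 has made 44% of its change in bond order. At the transition state of the endo substituted carbon at carbon path, O1-C2 and C8-C5 are about equally far along, and the transition state of the endo substituted carbon at carbon path is central.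

Now the other pairing, with the exo substituted carbon at oxygen path. C8-C2 has made 40% of its change in bond order at the transition state of the exo substituted carbon at oxygen path, and O1-C5 has made 35% of its change in bond order. Here the transition state of the exo substituted carbon at oxygen path is early. The endo substituted carbon at oxygen path has its own values: C8-C2 has made 39% of its change in bond order at the transition state of the endo substituted carbon at oxygen path, and O1-C5 has made 33% of its change in bond order. Here too, the transition state of the endo substituted carbon at oxygen path is early.

What do the alkene carbons carry at these saddle points? The calculation shows C5 with a charge of 0.00 e at the transition state of the exo substituted carbon at carbon path and C2 with a charge of -0.21 e. For the other pairing, the optimised structure has C2 with a charge of -0.32 e at the transition state of the exo substituted carbon at oxygen path and C5 with a charge of 0.10 e.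

For the energies, the setting, unless another is named: electronic energy, ωB97M-V/def2-TZVP//B3LYP-D3(BJ)/def2-SVP, the gas phase, with a barrier measured from the separated molecules. How high is each barrier? Set side by side, the four paths come in rising order of the barrier in electronic energy above the separated molecules at ωB97M-V/def2-TZVP//B3LYP-D3(BJ)/def2-SVP in the gas phase: the exo substituted carbon at oxygen path, 13.7 kcal/mol, and the endo substituted carbon at oxygen path, 14.0 kcal/mol, about the same; the exo substituted carbon at carbon path, 18.0 kcal/mol, and the endo substituted carbon at carbon path, 18.2 kcal/mol, about the same. Across the two pairings, the barrier in electronic energy above the separated molecules at ωB97M-V/def2-TZVP//B3LYP-D3(BJ)/def2-SVP in the gas phase of the exo substituted carbon at carbon path lies 4.3 kcal/mol above that of the exo substituted carbon at oxygen path. Within the substituted carbon at oxygen paths, the barrier in electronic energy above the separated molecules at ωB97M-V/def2-TZVP//B3LYP-D3(BJ)/def2-SVP in the gas phase of the exo substituted carbon at oxygen path and that of the endo substituted carbon at oxygen path lie 0.3 kcal/mol apart, which counts as about the same. On that pair, the exo substituted carbon at oxygen path and the endo substituted carbon at oxygen path lie too close to name a winner.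

Reaction energies are the next quantity: in rising order of the reaction energy in electronic energy between the separate, relaxed molecules of the two sides at ωB97M-V/def2-TZVP//B3LYP-D3(BJ)/def2-SVP in the gas phase: the exo substituted carbon at oxygen path, -35.4 kcal/mol, and the endo substituted carbon at oxygen path, -35.3 kcal/mol, about the same; the exo substituted carbon at carbon path, -29.7 kcal/mol, and the endo substituted carbon at carbon path, -29.3 kcal/mol, about the same.

Does the reaction energy go along with the barrier here?

Among the four paths, in every pair that differs in both, the lower barrier in electronic energy above the separated molecules at ωB97M-V/def2-TZVP//B3LYP-D3(BJ)/def2-SVP in the gas phase goes with the lower reaction energy between the separate, relaxed molecules of the two sides.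

Now O1, the atom of the dipole that is bonded to carbon in each product: in rising order of the charge on O1 at the transition state: the endo substituted carbon at oxygen path, -0.45 e, and the exo substituted carbon at oxygen path, -0.44 e, about the same; the endo substituted carbon at carbon path, -0.40 e, and the exo substituted carbon at carbon path, -0.40 e, about the same.

Does the charge on O1 go along with the barrier?

Among the four paths, in every pair that differs in both, the lower barrier in electronic energy above the separated molecules at ωB97M-V/def2-TZVP//B3LYP-D3(BJ)/def2-SVP in the gas phase goes with the more negative charge on O1 at the transition state.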